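A: In `C[C:1](=O)[O:6]/[CH:4]=[CH:9]\[CH:8]=[N:3]\c1cccc(C#N)c1>>C[C:1](=O)[N:3](c1cccc(C#N)c1)/[CH:8]=[CH:9]\[CH:4]=[O:6]`, an acetyl group sits on O6. O6 sits on C4, at one end of the chain C4, C9, C8. The other end, C8, carries N3, and N3 bears a phenyl ring with a cyano group meta to it.

B: Which bonds change as drawn?

A: N3-C1 forms and O6-C1 breaks. C8-C9 rises to a double bond and C4-O6 rises to a double bond, while N3-C8 drops to a single bond and C9-C4 drops to a single bond.

A: As drawn, from left to right, this step is a 1,5-shift of an acyl group from oxygen to nitrogen.

B: What would one expect from the structures alone?

A: The forecaster reasoned that C1 would take on partial tetrahedral character in a cyclic transition state. It expected the cyano group to make N3 a weaker nucleophile and to push the barrier up a little. The forecaster argued that an amide on N3 should be markedly more stable than an ester on O6. It reasoned that a carbonyl should be stronger than an imine and that the new conjugation should add stabilisation. The step should then run clearly downhill.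

B: How high is the climb, and how do we count it?

A: The level is ωB97M-V/def2-TZVP//B3LYP-D3(BJ)/def2-SVP in the gas phase and the energies are given in electronic energy, unless something else is named; a barrier is counted from the reactant at its lowest located minimum. The calculation gives a barrier in electronic energy above the reactant at its lowest located minimum at ωB97M-V/def2-TZVP//B3LYP-D3(BJ)/def2-SVP in the gas phase that comes to 16.5 kcal/mol. The blind forecast of 27.0 kcal/mol for the barrier in electronic energy above the reactant at its lowest located minimum at ωB97M-V/def2-TZVP//B3LYP-D3(BJ)/def2-SVP in the gas phase came out 10.5 kcal/mol too high.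

B: Can the count start elsewhere?

A: The path has a minimum of its own at its start, and that zero yields a barrier in electronic energy above the minimum at the reactant end of the path at ωB97M-V/def2-TZVP//B3LYP-D3(BJ)/def2-SVP in the gas phase that comes to 12.2 kcal/mol.

B: Same geometries, other levels?

A: The barrier in electronic energy above the reactant at its lowest located minimum in the gas phase, always with the saddle point and the minima on both sides as optimised at B3LYP-D3(BJ)/def2-SVP, comes to 13.6 kcal/mol at B3LYP-D3(BJ)/def2-SVP, 15.8 kcal/mol at B3LYP-D3(BJ)/def2-TZVP, 15.1 kcal/mol at PBE0-D3(BJ)/def2-TZVP, 15.7 kcal/mol at ωB97X-D/6-311+G(d,p) and 16.5 kcal/mol at ωB97M-V/def2-TZVP.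

B: And measured against the level of the geometries?

A: In electronic energy in the gas phase, the change from B3LYP-D3(BJ)/def2-SVP to B3LYP-D3(BJ)/def2-TZVP//B3LYP-D3(BJ)/def2-SVP raises the barrier, counted from the reactant at its lowest located minimum, by 2.2 kcal/mol. Next, in electronic energy in the gas phase, the change from B3LYP-D3(BJ)/def2-SVP to PBE0-D3(BJ)/def2-TZVP//B3LYP-D3(BJ)/def2-SVP raises the barrier, counted from the reactant at its lowest located minimum, by 1.5 kcal/mol. Then, in electronic energy in the gas phase, the change from B3LYP-D3(BJ)/def2-SVP to ωB97X-D/6-311+G(d,p)//B3LYP-D3(BJ)/def2-SVP raises the barrier, counted from the reactant at its lowest located minimum, by 2.1 kcal/mol.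

B: What do the continuum solvents do?

A: For the polar one, going from the gas phase to a conductor-like polarizable continuum model of acetonitrile at B3LYP-D3(BJ)/def2-SVP, in electronic energy, moves the barrier, counted from the reactant at its lowest located minimum, by 0.4 kcal/mol, which counts as about the same, and going from the gas phase to the SMD (solvation model based on density) continuum model of acetonitrile at B3LYP-D3(BJ)/def2-SVP, in electronic energy, moves the barrier, counted from the reactant at its lowest located minimum, by 0.7 kcal/mol, which counts as about the same. For the other, going from the gas phase to a conductor-like polarizable continuum model of toluene at B3LYP-D3(BJ)/def2-SVP, in electronic energy, moves the barrier, counted from the reactant at its lowest located minimum, by 0.2 kcal/mol, which counts as about the same, and going from the gas phase to the SMD (solvation model based on density) continuum model of toluene at B3LYP-D3(BJ)/def2-SVP, in electronic energy, moves the barrier, counted from the reactant at its lowest located minimum, by 0.7 kcal/mol, which counts as about the same.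

B: Where does the step lead?

A: The blind forecast of -19.0 kcal/mol for the reaction energy in electronic energy between the separate, relaxed molecules of the two sides at ωB97M-V/def2-TZVP//B3LYP-D3(BJ)/def2-SVP in the gas phase came out 17.2 kcal/mol too low. The step has a reaction energy of -2.3 kcal/mol in electronic energy between the minima at the two ends of the path at ωB97M-V/def2-TZVP//B3LYP-D3(BJ)/def2-SVP in the gas phase. The two sides show a reaction energy of -1.8 kcal/mol in electronic energy between the separate, relaxed molecules of the two sides at ωB97M-V/def2-TZVP//B3LYP-D3(BJ)/def2-SVP in the gas phase.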